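`CC(C)(C)[CH:6]=[N+:4]=[N-:1].COC(=O)[C:3]#[C:2]C(F)(F)F`

The ring of atoms in which the bonds change has five members, C6, N4, N1, C2 and C3, and the reaction as drawn is `CC(C)(C)[CH:6]=[N+:4]=[N-:1].COC(=O)[C:3]#[C:2]C(F)(F)F>>COC(=O)[C:3]1=[C:2](C(F)(F)F)[N:1]=[N:4][C@@H:6]1C(C)(C)C`.

As drawn, from left to right, this step is a 1,3-dipolar cycloaddition of a diazo compound to an alkyne.

What are the two molecules on the left? One is `CC(C)(C)[CH:6]=[N+:4]=[N-:1]`, a chain of C6, N4 and N1 in which N4 carries the formal positive charge and N1 the formal negative charge. A tert-butyl group stands on C6. The other is `COC(=O)[C:3]#[C:2]C(F)(F)F`, with a triple bond between C3 and C2. The two ends of that triple bond differ: the methyl ester group stands on C3, and the trifluoromethyl group stands on C2.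

What stands on the right? There is one molecule, `COC(=O)[C:3]1=[C:2](C(F)(F)F)[N:1]=[N:4][C@@H:6]1C(C)(C)C`, whose ring of five atoms holds three carbons and two nitrogens. C6 is a stereocentre in this molecule, and the drawing gives one configuration of it.

Which bonds are new? Two bonds form. C6-C3 joins the carbon that bears the tert-butyl group to the carbon that bears the ester group. N1-C2 joins the end nitrogen of the diazo chain to the carbon that bears the trifluoromethyl group.

Which bonds are gone? Every pair of atoms bonded on the left is still bonded on the right. C6-N4 drops to a single bond, and C3-C2, triple on the left, is a double bond on the right. The formal charges on N4 and N1 are absent from the product as drawn.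

Both reaction energies are taken between the separate, relaxed molecules of the two sides, the reactant side's energy being taken off the product side's; the level is B3LYP-D3(BJ)/def2-SVP in the gas phase, for geometries and harmonic frequencies too; in this class two molecules become one; 298.15 K, every species an ideal gas at 1 atm.

This step's reaction energy is -63.9 kcal/mol in electronic energy and -43.4 kcal/mol in free energy: a correction of +20.5 kcal/mol.

By itself the entropy term is +17.5 kcal/mol: of two molecules' translation and rotation only one molecule's is left in the product; zero-point energy and thermal enthalpy make up the other +3.0 kcal/mol of the correction.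

Whatever the class, over 22,021 computed steps in which two molecules become one, the largest with 28 non-hydrogen atoms, the correction has a median of +18.1 kcal/mol, and four in five lie between +16.1 kcal/mol and +19.7 kcal/mol; for a step whose class is not counted, that gives: electronic reaction energy plus 18.1 kcal/mol, margin 2.0 kcal/mol. That count is mostly of cycloadditions, though, and a whole class of any kind can lie outside its margin, often at about 15 kcal/mol.

+17.6 kcal/mol is the median correction of 479 counted steps of this one class; four in five of them lie from +15.8 kcal/mol to +19.3 kcal/mol; this step lies over that range.

The finer rule puts the reaction energy in free energy of a further step of the class at its electronic reaction energy plus 17.6 kcal/mol, margin 1.8 kcal/mol, that range's farthest reach from its median; it is the correction's spread that the margin measures: how accurate the reaction energy is at this level is another matter.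

For this step the count of molecules alone leads to -45.8 kcal/mol, the calculation to -43.4 kcal/mol: a gap of 2.4 kcal/mol, outside the count's margin of 2.0 kcal/mol.

The class's rule, worked likewise: -63.9 kcal/mol plus 17.6 kcal/mol gives -46.3 kcal/mol, 2.9 kcal/mol from the computed -43.4 kcal/mol, outside the class's margin of 1.8 kcal/mol; here the coarser rule comes nearer.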